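How high is the barrier of the step `CC(=O)C[N:1](C)[CH:8](C)[OH:9]>>[H]/[O+:9]=[C-:8]\C.CC(=O)C[NH:1]C`, and how far does that number differ from level to level?

N1 carries a methyl group, a methylene group bearing an acetyl group, and C8. C8 in turn carries a methyl group, the hydroxyl oxygen O9 and H8. Across the arrow, H8 moves from C8 to N1: C8-H8 breaks and N1-H8 forms. C8-N1 breaks in the same step, leaving two molecules, the amine `CNCC(C)=O` and the fragment `[H]/[O+:9]=[C-:8]\C`. In that fragment C8-O9 rises to a double bond, with a formal positive charge on O9 and a formal negative charge on C8.

The saddle point and the minima on both sides were optimised at B3LYP-D3(BJ)/def2-SVP, and every other level is a single point on those geometries. At the saddle point, N1, C8 and H8 form a ring of three of the four named atoms, and C8-O9 lies outside it. What barrier does each level give for this one saddle point, and what reaction energy? By how much does each single point shift the barrier?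

Barriers are counted from the minimum at the reactant end of the path; unless something else is named they are given in electronic energy, in the gas phase, at B3LYP-D3(BJ)/def2-SVP. For this step the calculation arrives at a barrier in electronic energy above the minimum at the reactant end of the path at B3LYP-D3(BJ)/def2-SVP in the gas phase that comes to 71.9 kcal/mol. A single point on the same structures gives a barrier in electronic energy above the minimum at the reactant end of the path at B3LYP/def2-SVP//B3LYP-D3(BJ)/def2-SVP in the gas phase that comes to 72.0 kcal/mol. Next stands a barrier in electronic energy above the minimum at the reactant end of the path at ωB97M-V/def2-TZVP//B3LYP-D3(BJ)/def2-SVP in the gas phase that comes to 77.7 kcal/mol.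

Now the two ends of the path. Between them the calculation finds a reaction energy in electronic energy between the minima at the two ends of the path at B3LYP-D3(BJ)/def2-SVP in the gas phase that comes to 60.5 kcal/mol. The first single point gives a reaction energy in electronic energy between the minima at the two ends of the path at B3LYP/def2-SVP//B3LYP-D3(BJ)/def2-SVP in the gas phase that comes to 58.8 kcal/mol. The second gives a reaction energy in electronic energy between the minima at the two ends of the path at ωB97M-V/def2-TZVP//B3LYP-D3(BJ)/def2-SVP in the gas phase that comes to 59.5 kcal/mol.

Now the shifts of the barrier, in the same order of levels. Set against B3LYP-D3(BJ)/def2-SVP, B3LYP/def2-SVP//B3LYP-D3(BJ)/def2-SVP moves the barrier, counted from the minimum at the reactant end of the path, by 0.1 kcal/mol, which counts as about the same, both in electronic energy in the gas phase. Set against B3LYP-D3(BJ)/def2-SVP, ωB97M-V/def2-TZVP//B3LYP-D3(BJ)/def2-SVP raises the barrier, counted from the minimum at the reactant end of the path, by 5.9 kcal/mol, both in electronic energy in the gas phase.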